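The amine borane `[BH3-:8][NH3+:1]` has boron B8 and nitrogen N1 joined to each other, with a formal negative charge drawn on B8 and a formal positive charge drawn on N1. Apart from each other, these two atoms carry hydrogens alone, three on each; H8 on B8 and H1 on N1 are the two that move. The partner `Fc1ccccc1C[CH:3]=[O:9]` is an aldehyde. Its carbonyl carbon C3 carries one hydrogen, a double bond to O9 and a methylene group, and O9 bears nothing besides C3. The methylene group links C3 to a benzene ring, and that ring carries a fluorine on the carbon next to the one bearing the methylene group.

The reaction as drawn is `[BH3-:8][NH3+:1].Fc1ccccc1C[CH:3]=[O:9]>>[BH2:8][NH2:1].Fc1ccccc1C[CH2:3][OH:9]`. As drawn, from left to right, this step is a transfer of two hydrogens from an amine borane to a carbonyl group.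

On the left of the arrow, H8 stands on B8 and H1 on N1; on the right, the former H8 stands on C3 and the former H1 on O9. Two bonds form, H8-C3 and H1-O9, and two break, B8-H8 and H1-N1, all in the same step. C3-O9 drops to a single bond. The aldehyde thereby becomes the alcohol `Fc1ccccc1C[CH2:3][OH:9]`, in which C3 carries two hydrogens, the methylene group and O9, and O9 is now a hydroxyl group. The methylene group and the fluorinated ring take part in none of the listed bond changes. The other product is `[BH2:8][NH2:1]`, where B8 and N1 stay bonded to each other, each carries two hydrogens, and neither is drawn with a formal charge. The two hydrogens leave neighbouring atoms, B8 and N1, and they arrive on neighbouring atoms, C3 and O9.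

Counted from the complex of the two partners, the energies are electronic, at B3LYP-D3(BJ)/def2-SVP in the gas phase; how far a bond has come is measured by the share made of its change in Wiberg bond order from end to end of the path. The step has a barrier of 10.1 kcal/mol and a reaction energy of -18.1 kcal/mol. The saddle point in numbers: H1-O9 1.37 Å (bond order 0.29), H8-C3 1.41 Å (bond order 0.41), H1-N1 1.14 Å (bond order 0.61) and B8-H8 1.36 Å (bond order 0.53). There the four forming and breaking bonds have come 38% of their way on the mean; in its class, 97 steps computed alike, the median is 38% and eight of ten lie between 35% and 41%: this step lies inside that span. Of these steps the half with a reaction energy of -15.3 kcal/mol or under has its saddle points at a median of 38%, the other half at 39%: within a point of each other: in this class the two halves do not part; this step is of the more downhill half. Beside two other classes computed alike, from the most downhill on, each with its median reaction energy and the median of how far the bonds have come at its saddle points: a 1,3-dipolar cycloaddition of an azide to an alkyne, 145 steps: -66.6 kcal/mol, 22%; this step's class, 97 steps: -15.3 kcal/mol, 38%; a 1,5-shift of an acyl group between the two oxygens of an enol ester of a 1,3-dicarbonyl compound, 73 steps: +0.3 kcal/mol, 50%. Within 3 points of the median of this step's class: there lie eight of ten or more of its steps, and so much a next step of the class has to allow for.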